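Look at what sits around the reacting atoms in the reactant `[H]/N=[C:8]1\[C:3](C)=[C:9](C)C[CH2:5]1`. It is a five-membered ring. C8 is the imine carbon, doubly bonded to nitrogen outside the ring. Next to it comes C3, which carries a methyl group and is doubly bonded to C9, which carries a methyl group too. On the other side of C8 sits C5, a ring methylene, and one further methylene joins C5 to C9. The product `C[C:3]([C:9]1(C)C[CH2:5]1)=[C:8]=N` has a three-membered ring made of C9, C5 and that further methylene, with C9 keeping its methyl group. C3 hangs on C9 outside the small ring, and C3, C8 and nitrogen stand in a row of two cumulated double bonds.

Setting the two drawings side by side gives the bookkeeping. C5-C8 breaks. C5-C9 forms. C8-C3 rises to a double bond. C3-C9 drops to a single bond. The four atoms C5, C8, C3 and C9 make up a ring of four reacting atoms at the saddle point.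

What would one expect from the drawings alone? The forecaster reasoned that giving up C5-C8 costs a whole carbon-carbon single bond against little compensation from spreading unpaired character over the imine and the alkene. It reasoned that the small ring and the cumulated unit should place the product above the reactant. The forecaster pictured a saddle point with both partial bonds to C5 long, and it expected the new bond to be slightly the shorter of the two. The forecaster thought that the bond being lost should have made a greater share of its change than the bond being made, which it expected to have strength still to gain. For the barrier, the forecaster argued that the climb should go a long stretch toward a diradical before the new bond gives anything back.

Now the geometry at the saddle point. The calculation gives this comparison of the two contacts of C5: C5-C9 at the transition state, 2.06 Å, is shorter than C5-C8, 2.30 Å. On the one distance, the blind forecast of 2.20 Å for C5-C9 at the transition state came out 0.14 Å too long, which counts as a hit. On the other distance, the forecast of 2.30 Å for C5-C8 came out exactly right, which counts as a hit.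

What do the bond orders say? A word on terms: by bond order is meant the Wiberg bond order in the IAO basis, by charge the IAO charge, at B3LYP-D3(BJ)/def2-SVP on the data set's geometries. The calculation gives a C5-C9 bond order of 0.49 at the transition state and a C5-C8 bond order of 0.32. In shares of the change, C5-C9 stands at 50% of its change in bond order, and C5-C8 stands at 68% of its change in bond order. On the two bonds set against each other: the blind forecast that C5-C8 would be further along than C5-C9 at the transition state has the numbers leaning in its favour: they put C5-C8 ahead, though not by enough on every measure for a firm call. The two bonds of the carbon backbone show a C8-C3 bond order of 1.54 at the transition state and a C3-C9 bond order of 1.23. As to where the saddle point stands between the two sides, the transition state is central.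

Then the energies. The convention: the level is B3LYP-D3/TZVP in the gas phase and the energies are given in electronic energy, unless something else is named; a barrier is counted from the reactant as the data set optimised it on its own. The energies are the RGD1 data set's own, at B3LYP-D3/TZVP; the set assigned the saddle point to this reaction with a trained classifier and reports no path followed from it at a DFT level; bond orders and charges are ours, at B3LYP-D3(BJ)/def2-SVP on the data set's geometries. For the ring contraction the calculation gives a 90.9 kcal/mol barrier in electronic energy at B3LYP-D3/TZVP in the gas phase (above the reactant as the data set optimised it on its own). On that number, the blind forecast of 52.0 kcal/mol for the barrier in electronic energy at B3LYP-D3/TZVP in the gas phase (above the reactant as the data set optimised it on its own) came out 38.9 kcal/mol too low. Comparing the two sides, the calculation gives a reaction energy of 39.5 kcal/mol in electronic energy at B3LYP-D3/TZVP in the gas phase (between the molecules of the two sides, each as the data set optimised it on its own). For the back reaction, from the cyclopropane to the five-membered ring, it gives a reverse barrier of 51.4 kcal/mol in electronic energy at B3LYP-D3/TZVP in the gas phase (above the product as the data set optimised it on its own).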